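`[NH:1]=[NH+:2][NH-:8].CO[CH:4]=[CH2:5]`

A methoxy group sits on C4 of the alkene, the neighbouring C5 is a methylene end, and each of the three nitrogens of the azimine carries one hydrogen in the reaction `[NH:1]=[NH+:2][NH-:8].CO[CH:4]=[CH2:5]>>CO[C@@H:4]1[NH:8][NH:2][NH:1][CH2:5]1`. As drawn, from left to right, this step is a 1,3-dipolar cycloaddition of an azimine to an alkene. The azimine `[NH:1]=[NH+:2][NH-:8]` is an open chain of N1, N2 and N8: a double bond joins N1 to N2, the middle atom N2 bears a formal positive charge, and the terminal N8 bears a formal negative charge. The alkene `[CH2:5]=[CH:4]OC` is methyl vinyl ether, with its double bond between C4 and C5. The single product `CO[C@H:4]1[CH2:5][NH:1][NH:2][NH:8]1` is a neutral, saturated ring of five atoms, running C4, N8, N2, N1, C5. N1-C5 is a new bond, and N8-C4 is a new bond to the methoxy-bearing carbon. N1-N2 drops to a single bond, and so does C5-C4. In the product, C4 carries the methoxy group and one hydrogen and is drawn as a stereocentre of one configuration. Electronic energies in the gas phase are used throughout; a reaction energy is the difference between the separate, relaxed molecules of the two sides; the two levels differ in how the energy is computed, not in the structures: the geometries are those of B3LYP-D3(BJ)/def2-SVP. This step's reaction energy is -37.5 kcal/mol at M06-2X/def2-TZVP and -38.3 kcal/mol at ωB97M-V/def2-TZVP, a shift of -0.8 kcal/mol. Over 232 counted steps of this class, the median shift is -2.1 kcal/mol, with eight of ten between -2.6 kcal/mol and -1.2 kcal/mol; this step, one of those counted, lies over that span. Given a further step of the class, the reaction energy at ωB97M-V/def2-TZVP is estimated as the one at M06-2X/def2-TZVP less 2.1 kcal/mol, with a margin of 0.9 kcal/mol, as far as that span reaches from the median; that margin is on the change of level alone. This step by the rule: -37.5 kcal/mol less 2.1 kcal/mol comes to -39.6 kcal/mol; the calculation at ωB97M-V/def2-TZVP has -38.3 kcal/mol; the difference, 1.3 kcal/mol, is outside the margin.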